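Three bonds are at stake in `Fc1c(F)c(F)c([C:1]#[CH:6])c(F)c1F.C[BH:4]C>>C[B:4](C)/[CH:6]=[CH:1]/c1c(F)c(F)c(F)c(F)c1F`: C6-B4 and C1-H4 form, and B4-H4 breaks. Boron goes to C6, the end carbon of the alkyne that carries its own hydrogen, while H4 goes to C1, the carbon that carries the ring with its five fluorine atoms. Two methyl groups stay on B4 throughout. The bond C6-C1 is drawn triple on the left and double on the right. The step drawn here, read from left to right, is a hydroboration of an alkyne by a free monomeric borane, boron and hydrogen adding to one side over four centres.

The saddle point and the minima on both sides were optimised at B3LYP-D3(BJ)/def2-SVP, and every other level discussed here is a single point on those geometries. What this case can show is therefore narrow: it concerns this one saddle point and its two ends. How high is the barrier at the level of the geometry? What do the other levels give for this saddle point, and how far does each number lie from the one at the geometry's own level?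

What follows is electronic energy at B3LYP-D3(BJ)/def2-SVP in the gas phase, with each barrier counted from the separated molecules, wherever nothing else is named. The calculation assigns the step a barrier of 3.3 kcal/mol at B3LYP-D3(BJ)/def2-SVP in the gas phase, in electronic energy, above the separated molecules. A single point on the saddle point and the minima gives a barrier of 3.5 kcal/mol at M06-2X/6-31G(d)//B3LYP-D3(BJ)/def2-SVP in the gas phase, in electronic energy, above the separated molecules. The next single point gives a barrier of 5.3 kcal/mol at ωB97M-V/def2-TZVP//B3LYP-D3(BJ)/def2-SVP in the gas phase, in electronic energy, above the separated molecules. The remaining two levels differ in basis set alone. One of this pair yields a barrier of 6.1 kcal/mol at ωB97X-D/6-311+G(d,p)//B3LYP-D3(BJ)/def2-SVP in the gas phase, in electronic energy, above the separated molecules. The other yields a barrier of 6.0 kcal/mol at ωB97X-D/def2-TZVP//B3LYP-D3(BJ)/def2-SVP in the gas phase, in electronic energy, above the separated molecules.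

Now the two ends of the step, taken in the same sequence of levels. The geometry's own level assigns a -57.0 kcal/mol reaction energy at B3LYP-D3(BJ)/def2-SVP in the gas phase, in electronic energy, between the separate, relaxed molecules of the two sides. The first single point gives a -55.0 kcal/mol reaction energy at M06-2X/6-31G(d)//B3LYP-D3(BJ)/def2-SVP in the gas phase, in electronic energy, between the separate, relaxed molecules of the two sides. The second gives a -52.7 kcal/mol reaction energy at ωB97M-V/def2-TZVP//B3LYP-D3(BJ)/def2-SVP in the gas phase, in electronic energy, between the separate, relaxed molecules of the two sides. The pair that differs in basis set alone gives a -54.3 kcal/mol reaction energy at ωB97X-D/6-311+G(d,p)//B3LYP-D3(BJ)/def2-SVP in the gas phase, in electronic energy, between the separate, relaxed molecules of the two sides. Its other member gives a -53.3 kcal/mol reaction energy at ωB97X-D/def2-TZVP//B3LYP-D3(BJ)/def2-SVP in the gas phase, in electronic energy, between the separate, relaxed molecules of the two sides.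

What remains is the distance of each barrier from the number at the geometry's own level, level by level. Going from B3LYP-D3(BJ)/def2-SVP to M06-2X/6-31G(d)//B3LYP-D3(BJ)/def2-SVP, in electronic energy in the gas phase, moves the barrier, counted from the separated molecules, by 0.2 kcal/mol: the two values count as about the same. In the next case, going from B3LYP-D3(BJ)/def2-SVP to ωB97M-V/def2-TZVP//B3LYP-D3(BJ)/def2-SVP, in electronic energy in the gas phase, raises the barrier, counted from the separated molecules, by 2.0 kcal/mol. For the pair that differs in basis set alone, the account opens as follows: going from B3LYP-D3(BJ)/def2-SVP to ωB97X-D/6-311+G(d,p)//B3LYP-D3(BJ)/def2-SVP, in electronic energy in the gas phase, raises the barrier, counted from the separated molecules, by 2.8 kcal/mol. As for its other member, going from B3LYP-D3(BJ)/def2-SVP to ωB97X-D/def2-TZVP//B3LYP-D3(BJ)/def2-SVP, in electronic energy in the gas phase, raises the barrier, counted from the separated molecules, by 2.7 kcal/mol.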